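Look at the drawing: in `CO[C:5](=[CH2:4])[CH-:1][N+:8]#[C:6]c1cccc(Cl)c1>>CO[C:5]1=[CH:1][N:8]=[C:6](c2cccc(Cl)c2)[CH2:4]1` the one bond you have to make is C6-C4, and no bond has to break. As drawn, from left to right, this step is a 1,5-electrocyclisation of a C-vinyl nitrile ylide. What does the new bond join? C4 is the methylene end of the vinyl unit, and C6 is the carbon at the far end of the triple bond to N8. Follow the chain from C4 through C5, C1 and N8 to C6 and you see the ends meet. The product `COC1=CN=C(c2cccc(Cl)c2)C1` has a five-membered ring.

What else has to be redrawn? C1-C5 rises to a double bond, and C5-C4 drops to a single bond. C6-N8, drawn triple in the reactant, is drawn double in the product. And the neighbours of the reacting atoms? C5 carries the methoxy group, C6 carries the chlorophenyl ring, and the formal charges sit on C1, negative, and N8, positive; the product has none.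

That leaves you with questions. How long is the new bond at the top of the path, how high is that top, and where does the step end? One convention for what comes next: by bond order is meant the Wiberg bond order in the IAO basis, by charge the IAO charge, at B3LYP-D3(BJ)/def2-SVP.

The calculation locates a saddle point with a single imaginary frequency of 352i cm-1. How long is the new bond there? You find C6-C4 measuring 2.44 Å at the transition state, against C6-C4 measuring 1.51 Å at the product end of the path. And by bond order? Here you read a C6-C4 bond order of 0.30 at the transition state. C6-C4 has covered 25% of the way to its product bond order.

Now go round the ring. You find a C1-C5 bond order of 1.24 and a C5-C4 bond order of 1.49. On the nitrogen side there are a C6-N8 bond order of 1.84 and a C1-N8 bond order of 1.43.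

What do the two atoms of the new bond carry? Start with C6 with a charge of -0.05 e at the reactant end of the path, beside C4 with a charge of -0.42 e. Then come C6 with a charge of 0.03 e at the transition state and C4 with a charge of -0.42 e.

Where on the path does this structure lie? The transition state is early, and the path has a single stage.

Now for the energies. The setting, unless another is named: electronic energy with zero-point energy, PBE0-D3(BJ)/def2-TZVP//B3LYP-D3(BJ)/def2-SVP, the gas phase, with a barrier measured from the minimum at the reactant end of the path. How high is the climb? For this step you get a 10.8 kcal/mol barrier at PBE0-D3(BJ)/def2-TZVP//B3LYP-D3(BJ)/def2-SVP in the gas phase, in electronic energy with zero-point energy, above the minimum at the reactant end of the path. And where does the step end? The ring closes with a reaction energy of -43.2 kcal/mol at PBE0-D3(BJ)/def2-TZVP//B3LYP-D3(BJ)/def2-SVP in the gas phase, in electronic energy with zero-point energy, between the minima at the two ends of the path.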